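`O=[S:4]1(=O)[CH2:2][CH:10]=[CH:3][CH:8]=[C:6](c2ccc(Br)cc2)[CH2:5]1>>O=[S:4]=O.Brc1ccc([C:6](/[CH:8]=[CH:3]\[CH:10]=[CH2:2])=[CH2:5])cc1`

`CO[C:6]1=[CH:8][CH:3]=[CH:10][CH2:2][S:4](=O)(=O)[CH2:5]1>>CO[C:6](/[CH:8]=[CH:3]\[CH:10]=[CH2:2])=[CH2:5].O=[S:4]=O`

Read from left to right, both reactions drawn here are of one class: each is a cheletropic loss of sulfur dioxide from a 2,7-dihydrothiepine 1,1-dioxide to a hexa-1,3,5-triene whose middle double bond is cis along the chain.

Both reactions start from one ring skeleton and give one kind of product pair. Each reactant is a seven-membered ring of one sulfur and six carbon atoms, and the sulfur carries two oxygen atoms. Going round the ring from the sulfur, the 4-bromophenyl member and the methoxy member alike read S4, the methylene C2, then C10, C3, C8 and C6, then the methylene C5, which closes back onto S4. The ring double bonds are C10-C3 and C8-C6. In both reactions two bonds break, C2-S4 and C5-S4, and the sulfur leaves with its two oxygen atoms. No bond forms between atoms that were unconnected in the reactant. Along the remaining chain of six carbon atoms, C2-C10 rises to a double bond, as do C3-C8 and C6-C5; C10-C3 drops to a single bond, as does C8-C6. The one change is the group on C6: a 4-bromophenyl ring in the 4-bromophenyl member, and a methoxy group, joined through its oxygen, in the methoxy member. C6 has no bond to S4. It is directly bonded to C5, one of the two carbons that lose their bond to S4. The products are sulfur dioxide and a triene that keeps its member's group on C6, with C2 and C5 as its methylene ends.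

No lower barrier is named where the two lie within 1.0 kcal/mol; for either member a barrier is the height above the reactant at its lowest located minimum; the level B3LYP-D3(BJ)/def2-SVP and the gas phase hold for every barrier here; one set of geometries, from B3LYP-D3(BJ)/def2-SVP, serves both kinds of energy, and the harmonic frequencies come from there too; to get the zero-point-corrected energy, the harmonic vibrations' zero-point energy is added to the electronic energy.

In electronic energy, the 4-bromophenyl member has a barrier of 21.2 kcal/mol and the methoxy member one of 17.4 kcal/mol: the methoxy member has the lower one, by 3.8 kcal/mol.

The 4-bromophenyl member comes to a barrier of 18.4 kcal/mol in the zero-point-corrected energy, the methoxy member to one of 15.2 kcal/mol: the methoxy member has the lower one, by 3.2 kcal/mol.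

The 4-bromophenyl member's barrier moves by -2.8 kcal/mol from electronic energy to the zero-point-corrected energy, the methoxy member's by -2.2 kcal/mol; with its sign, as the methoxy member's barrier less the 4-bromophenyl member's, the gap reads -3.8 kcal/mol and then -3.2 kcal/mol: a move of 0.6 kcal/mol.

Across 128 counted pairs of 92 reactions in this class, the same change of the kind of energy moves a barrier by 2.8 kcal/mol in the median and a pair's gap by 0.1 kcal/mol, sizes without sign; eight of ten gaps move by 0.2 kcal/mol or less; 67 of the pairs have a gap that is called in electronic energy: in the zero-point-corrected energy the order is kept in 62 of these, turned round in none and too close to call in 5; this pair is one of those counted.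

For a further pair of this class, the estimate of the gap in the zero-point-corrected energy is the gap in electronic energy, to within 0.2 kcal/mol in eight cases of ten; against a gap's 0.1 kcal/mol, a barrier's own median move is 2.8 kcal/mol: twice as much or more; these numbers leave aside how near the harmonic treatment comes to the truth.

With 0.6 kcal/mol, the move of this pair's gap lies beyond the 0.2 kcal/mol that eight of ten keep; the pair's order holds: the methoxy member has the lower barrier in electronic energy and in the zero-point-corrected energy.

How often such an estimate holds was counted on some computed cases of the class; for further cases it may hold less often.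

With the geometries unchanged, a better level, ωB97M-V/def2-TZVP, gives electronic barriers of 38.1 kcal/mol for the 4-bromophenyl member and 34.6 kcal/mol for the methoxy member.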